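In `CO[C:1]([CH:7]=[CH2:4])=[CH2:5].C[N:2]=[O:6]>>CO[C:1]1=[CH:7][CH2:4][O:6][N:2](C)[CH2:5]1`, a methoxy group sits on C1, next to the methylene end C5 of the diene, and a methyl group sits on N2, the nitrogen of nitrosomethane. The step drawn here, read from left to right, is a hetero-Diels-Alder reaction of a diene with a heterodienophile. On the left stand two molecules. The diene `[CH2:4]=[CH:7][C:1](=[CH2:5])OC` is an open chain of four carbons, C5, C1, C7 and C4, with C4 another methylene end and C7 bearing one hydrogen; C5-C1 and C7-C4 are its double bonds, joined through the single bond C1-C7. The heterodienophile `C[N:2]=[O:6]` has the double bond N2-O6, and O6 carries no further group. On the right stands one molecule, `CO[C:1]1=[CH:7][CH2:4][O:6][N:2](C)[CH2:5]1`, a six-membered ring with oxygen and nitrogen adjacent. C5-N2 forms, and C4-O6 forms. No connection between two atoms is gone outright. C5-C1 and C7-C4 each drop to a single bond, N2-O6 drops to a single bond, and C1-C7 rises to a double bond. Each reaction energy is taken between the separate, relaxed molecules of the two sides; both levels are run on one set of geometries, from B3LYP-D3(BJ)/def2-SVP; the comparison is of electronic energies in the gas phase. This step's reaction energy is -36.5 kcal/mol at B3LYP-D3(BJ)/def2-SVP and -29.2 kcal/mol at B3LYP-D3(BJ)/def2-TZVP; the shift is +7.3 kcal/mol. In this class, with 648 steps counted, the shift has a median of +6.6 kcal/mol, eight of ten from +4.2 kcal/mol to +7.8 kcal/mol; among those counted, this step lies inside that span. On a further step of the class, the class's rule gives its reaction energy at B3LYP-D3(BJ)/def2-TZVP as the one at B3LYP-D3(BJ)/def2-SVP plus 6.6 kcal/mol, allowing 2.4 kcal/mol, that span's farthest reach from its median; the margin is on the shift between the two levels alone, not on how accurate either level is. This step by the rule: -36.5 kcal/mol plus 6.6 kcal/mol comes to -29.9 kcal/mol, where B3LYP-D3(BJ)/def2-TZVP gives -29.2 kcal/mol, a gap of 0.7 kcal/mol, inside the margin.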